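The discussion begins at the reactant end of the path, with the two molecules of the drawn reaction: `[BH3-:4][NH3+:8].CC(C)(c1ncco1)[CH:1]=[O:9]>>[BH2:4][NH2:8].CC(C)(c1ncco1)[CH2:1][OH:9]`.

As drawn, from left to right, this step is a transfer of two hydrogens from an amine borane to a carbonyl group.

On the left-hand partner, boron B4 and nitrogen N8 are joined to each other, and the formal charges are negative on B4 and positive on N8. B4 carries three hydrogens, H4 among them; N8 also carries three, H8 among them. On the other partner, C1 is the carbonyl carbon, doubly bonded to O9 and bearing one hydrogen of its own. Its remaining bond goes to a quaternary carbon. That quaternary carbon holds two methyl groups and a five-membered ring of three carbons, one nitrogen and one oxygen.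

Reading across the arrow, H4 leaves boron for C1, and H8 leaves nitrogen for O9. H4-C1 and H8-O9 form; B4-H4 and H8-N8 break. C1-O9 drops to a single bond, so the carbonyl group ends as an alcohol group. On the right of the arrow, B4 and N8 stay joined, each with two hydrogens and with no formal charge. The ring and the methyl groups take no part in the drawn change.

Following the path needs a convention for energies and one for bonds. The setting, unless another is named: electronic energy, B3LYP-D3(BJ)/def2-SVP, the gas phase, with a barrier measured from the complex of the two partners. Bond orders are Wiberg bond orders in the IAO basis.

Where does the transition state lie? The transition state comes at 47% of the stretch of the path in which the bonds change. Attention there belongs to H4 and H8 and the four bonds that they hold. At 47% of the stretch of the path in which the bonds change, the electronic energy at B3LYP-D3(BJ)/def2-SVP in the gas phase is 9.5 kcal/mol above the complex of the two partners, with H8-O9 at 1.42 Å (bond order 0.25), H4-C1 at 1.36 Å (0.45), H8-N8 at 1.12 Å (0.64), B4-H4 at 1.38 Å (0.49).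

How high is the barrier? The climb comes out as a barrier that comes to 9.5 kcal/mol above the complex of the two partners, in electronic energy at B3LYP-D3(BJ)/def2-SVP in the gas phase, set beside a barrier that comes to 12.7 kcal/mol above the complex of the two partners, in electronic energy at ωB97M-V/def2-TZVP//B3LYP-D3(BJ)/def2-SVP in the gas phase.

How far have the bond changes come at this saddle point? Judged by how far the bond changes have come at the transition state, 39% on average (under 40% early, over 60% late), the transition state is early; the per cent of the stretch says where it lies on the way, which is another measure. The path has a single stage.

Next, the bonds to look at are H8-O9 and H4-C1. At 75% of the stretch of the path in which the bonds change, the electronic energy at B3LYP-D3(BJ)/def2-SVP in the gas phase is 5.0 kcal/mol below the complex of the two partners, with H8-O9 at 0.99 Å (bond order 0.72), H4-C1 at 1.12 Å (0.82), H8-N8 at 1.63 Å (0.15), B4-H4 at 1.68 Å (0.13).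

The point at 75% of that stretch is not the path's end: its energy stands 15.1 kcal/mol above the minimum at the product end of the path. The calculation puts the step at a reaction energy of -20.1 kcal/mol between the minima at the two ends of the path, in electronic energy at B3LYP-D3(BJ)/def2-SVP in the gas phase.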